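Exam question: how far along its path does the saddle point of this step lie, how does that go with the reaction energy, and does this step go with its class?

At the reactant end of the path, before any bond has started to change, there are two ketenes, `CC(C)(C)C=C=O` and `CC(Cl)=C=O`. Each is a chain of carbon, carbon and oxygen joined by two double bonds. The reaction with its labelled atoms is `CC(C)(C)[CH:1]=[C:7]=O.CC(Cl)=[C:6]=[O:9]>>C/C(Cl)=[C:6]1\[C@@H:1](C(C)(C)C)[C:7](=O)[O:9]1`. The step drawn here, read from left to right, is a [2+2] cycloaddition of two ketenes to a 4-alkylidene beta-lactone (the diketene type).

In the ketene with the tert-butyl group, C1 is the end carbon of the chain and C7 its central carbon. C1 bears one hydrogen and the tert-butyl group, and C7 bears only its oxygen atom. In the other ketene, C6 is the central carbon and O9 the oxygen atom. C6 bears no group of its own. Its neighbour, the end carbon of that chain, bears a chlorine atom and a methyl group.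

Two bonds form between the molecules. C1-C6 forms between the end carbon of one ketene and the central carbon of the other. C7-O9 forms between the central carbon of the one and the oxygen atom of the other. As drawn, C1-C7 drops to a single bond, and C6-O9 drops to a single bond. C7 keeps the double bond to its own oxygen atom, and C6 keeps the double bond to the carbon with the chlorine atom and the methyl group.

The product holds a four-membered ring of three carbon atoms and one oxygen atom. Going round it, C1 is joined to C6, C6 to O9, O9 to C7 and C7 back to C1. C7, its double-bonded oxygen atom and O9 make up the ester group of the lactone. C6 carries the double bond outside the ring, and the far end of that double bond has the chlorine atom and the methyl group. C1 is now a ring carbon with its hydrogen and its tert-butyl group, and it is drawn as a stereocentre.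

Energies are electronic, at B3LYP-D3(BJ)/def2-SVP in the gas phase, counted from the complex of the two partners; how far a bond has come means the share made of its change in Wiberg bond order between the path's two ends. The step has a barrier of 25.9 kcal/mol and a reaction energy of -30.1 kcal/mol. The saddle point in numbers: C1-C6 1.95 Å (bond order 0.47) and C7-O9 2.19 Å (bond order 0.17). There the two forming bonds have come 32% of their way on the mean; in its class, 251 steps computed alike, the median is 33% and eight of ten lie between 26% and 44%: this step lies inside that span. These steps split at their median reaction energy, -30.8 kcal/mol: the more downhill half has its saddle points at a median of 28%, the other half at 39%: in this class the bonds have come less far at the saddle points of the more downhill steps; this step is of the less downhill half. Over 87 classes computed alike the classes' saddle points lie at a median of 27% in the most downhill third of the classes, by their median reaction energies (-107.9 kcal/mol to -31.5 kcal/mol), of 39% in the middle third and of 51% in the third at the uphill end (-9.5 kcal/mol to +39.7 kcal/mol); this step's class, at -30.8 kcal/mol, stands in the middle third; for related steps textbooks know this direction, the more downhill the earlier the saddle point, as the Hammond postulate. Of every 100 steps of this step's class 97 have the bond in C1-C6's place further along at the saddle point, 0 the one in C7-O9's place, and in 3 the two are level or no call can be made; in this step C1-C6 is the further along. On a next step of this step's class allow for 11 points to either side of the class's median: eight of ten or more of its steps lie within that; less far the more downhill that next step is.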